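The drawn step is `[Pd+:6]<-1(<-[P:4](c2ccccc2[P:5]1(C)C)(C)C)[CH2:1][CH2:3]c1cccc(c1/C=C/c1cc([nH]n1)C1CCNCC1)Cl>>[PdH+:6]<-1<-2(<-[CH:3](=[CH2:1]2)c2c(/C=C/c3cc(C4CCNCC4)[nH]n3)c(Cl)ccc2)<-[P:4](C)(c2c([P:5]1(C)C)cccc2)C`. A piperidine ring at the far end carries a pyrazole ring through a ring carbon, and the pyrazole leads by an alkene bridge to a benzene ring. That ring bears chlorine on the far side of the bridge and C3 on the near side. C3 holds H3 and is bonded to C1, and C1 is bonded to Pd6, the metal at this end of the drawing. What happens here is the loss of a beta hydrogen from a cationic palladium alkyl to the metal. In the drawing Pd6-H3 forms while C3-H3 breaks; C3 joins Pd6 as part of the bound alkene. OrbMol v2 (a neural network potential) gave the structures and energies. The ligands on Pd6 at the start include bis(dimethylphosphino)benzene, with methyl groups on P4 and P5 and a benzene bridge that closes a ring through Pd6. At the start H3 and C3 are held by Pd6 in an agostic contact that is not drawn. The complex bears a single positive charge in all, with no counterion. On Pd6, C1 lies opposite P4 at the start and the former H3 opposite P5 at the end, and no rearranged form was computed.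

The forecaster, shown the kind of step, the drawing and a short note on the start but no number, took the chelating diphosphine for a strong, rigid donor pair on a cationic metal and judged that the tight side-on hold had already paid for much of the bond reorganisation, leaving only a small barrier. It reasoned that electron-rich phosphines favoured hydrogen transfer to the metal, while the positive charge kept the metal electrophilic enough to hold the stretched bond. The new hydride had to sit opposite P5, a strong donor, at some cost, and the alkene landed opposite P4 with only a moderate hold, so it placed the product somewhat above the start. C3 was benzylic, which promised a little conjugation in the forming alkene, but the neighbouring alkene bridge turned the ring out of plane, limited that gain and added some crowding against the methyl groups on phosphorus. It set aside the chlorine as remote and the pyrazole and piperidine arm as a spectator. An uphill step, it concluded, had a late saddle only a little above the product, with Pd6-H3 almost a finished hydride bond and C3-H3 well stretched but not fully broken.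

The calculation gave the following geometry. C3-H3 is 1.17 Å in the reactant form and 1.70 Å at the transition state; the guess for C3-H3 in the transition state, 1.48 Å, turned out 0.22 Å too short. Pd6-H3 moves from 1.58 Å in the transition state to 1.56 Å in the product form; the forecast of 1.63 Å for Pd6-H3 at the saddle was 0.05 Å too long. Pd6-C3 is 2.33 Å in the reactant form and 2.27 Å at the transition state, and Pd6-C1 runs from 2.04 Å in the reactant form to 2.15 Å at the saddle point and to 2.33 Å in the product form. At the saddle point C1-C3 measures 1.41 Å; it is 1.50 Å in the reactant form and 1.36 Å in the product form. At the transition state Pd6-P5 stands at 2.31 Å; it is 2.23 Å in the reactant form and 2.36 Å in the product form, and at the saddle point Pd6-P4 is 2.28 Å; it is 2.34 Å in the reactant form and 2.23 Å in the product form. In the reactant form the angle C1-Pd6-P5 is 97°, at the transition state 99°, in the product form 98°. OrbMol v2 was fitted to ωB97M-V/def2-TZVPD, and a small network taught at this level on similar steps corrected its electronic energies. The energies of the step come next. Counting starts at the starting form, in gas-phase electronic energy, unless said otherwise. The path crosses a 6.1 kcal/mol barrier in electronic energy. The path started from a single initial conformer. The end lies 2.4 kcal/mol above the start in electronic energy. The saddle carries an activation barrier of 4.8 kcal/mol in free energy (298 K, one atmosphere, low modes after Grimme), and the free energy of the step at 298 K comes to 1.4 kcal/mol. Thermal terms stem from the uncorrected potential. Zero-point energy is left out of the electronic energies, while a hydrogen moves in this step. The guess of 6.0 kcal/mol for the barrier in electronic energy lay 0.1 kcal/mol too low, and on end minus start in electronic energy the forecaster offered 4.0 kcal/mol, which is 1.6 kcal/mol too high.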